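The six-membered ring of `[CH:12]1=[CH:2][C:10](c2ccco2)=[CH:4][CH2:8][CH2:13]1` carries a furan ring on C10, joined through the furan carbon next to its oxygen. C10 stands two bonds from C8, with C4 between them, and C2 is its other ring neighbour. C8 and C13, two neighbouring methylene carbons of the ring, each hold two hydrogens; C8 is bonded to C4 and C13 to C12, and both C4 and C12 are alkene carbons. The second molecule, `[CH:9]#[CH:7]`, is acetylene, with one hydrogen on each of C9 and C7. The step as drawn is `c1coc([C:10]2=[CH:4][CH2:8][CH2:13][CH:12]=[CH:2]2)c1.[CH:9]#[CH:7]>>c1coc(-[c:10]2[cH:2][cH:12][cH:13][cH:8][cH:4]2)c1.[CH2:9]=[CH2:7]`. As drawn, from left to right, this step is a transfer of two hydrogens from a cyclohexadiene to an alkyne, drawn as one step. On the left, the ring has its double bonds at C10-C4 and C12-C2. On the product side stand `[cH:13]1[cH:12][cH:2][c:10](-c2ccco2)[cH:4][cH:8]1`, a benzene ring bearing the furan ring on C10, and `[CH2:9]=[CH2:7]`, ethene. H8 passes from C8 to C9, and H13 passes from C13 to C7. The new bonds are H8-C9 and H13-C7; the bonds gone are H8-C8 and C13-H13. C9-C7 drops to a double bond. C8-C13, C8-C4, C13-C12 and C2-C10 gain double-bond character, while C12-C2 and C10-C4, drawn double on the left, become bonds of the benzene ring. Each reaction energy is taken between the separate, relaxed molecules of the two sides; all energies are electronic energies in the gas phase; the geometries come from B3LYP-D3(BJ)/def2-SVP and stay the same at both levels. The reaction energy of this step is -55.3 kcal/mol at B3LYP-D3(BJ)/def2-SVP, -49.9 kcal/mol at ωB97M-V/def2-TZVP; the shift is +5.4 kcal/mol. In this class, with 46 steps counted, the median shift is +4.2 kcal/mol, with eight of ten between +3.3 kcal/mol and +5.3 kcal/mol; this step, one of those counted, lies over that span. As to a further step of the class, add 4.2 kcal/mol to the value at B3LYP-D3(BJ)/def2-SVP, and the result estimates that step's reaction energy at ωB97M-V/def2-TZVP, with a margin of 1.1 kcal/mol (how far that span reaches from its median); the margin tells how well the one level can stand in for the other in this class, not how accurate either is. Worked on this step, -55.3 kcal/mol plus 4.2 kcal/mol makes -51.1 kcal/mol, where ωB97M-V/def2-TZVP gives -49.9 kcal/mol; the two values lie 1.2 kcal/mol apart, outside the margin; taken over unchanged, the value at B3LYP-D3(BJ)/def2-SVP would lie 5.4 kcal/mol from the one at ωB97M-V/def2-TZVP.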